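The ring of atoms in which the bonds change has six members at the saddle point of `C1[CH:9]=[CH:5][CH:2]=[CH:4]1.COC(=O)[C:8](SC)=[CH2:3]>>COC(=O)[C@@:8]1(SC)[C@@H:4]2C[C@@H:9]([CH:5]=[CH:2]2)[CH2:3]1`, and it runs through C9, C5, C2, C4, C8 and C3. As drawn, from left to right, this step is a Diels-Alder reaction.

Reading the structures, the five-membered ring of `[CH:5]1=[CH:9]C[CH:4]=[CH:2]1` holds two double bonds, C9-C5 and C2-C4, and its methylene carbon joins C9 to C4. The partner `[CH2:3]=[C:8](SC)C(=O)OC` carries a methoxycarbonyl group and a methylthio group on C8, and its double bond runs from C8 to the terminal carbon C3. The new bonds are C9-C3 and C4-C8. C5-C2 rises to a double bond, and C9-C5, C2-C4 and C3-C8 each drop to a single bond. The product is `COC(=O)[C@:8]1(SC)[CH2:3][C@@H:9]2[CH:5]=[CH:2][C@H:4]1C2`, with its double bond at C5-C2. The saddle point has the endo shape, and the non-reacting carbonyl group on C8 is s-cis.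

The saddle point and the minima on both sides were optimised at B3LYP-D3(BJ)/def2-SVP. The other two levels, B3LYP-D3(BJ)/6-31G(d) and B3LYP-D3(BJ)/def2-TZVP, are single points on those geometries. How high does this saddle point stand above the separated molecules, and how far does that number differ from one level to another? How far does the energy of the whole step differ between the same levels? Unless the sentence names something else, read every energy as electronic energy at B3LYP-D3(BJ)/def2-SVP in the gas phase and every barrier as measured from the separated molecules.

The three levels differ in their basis sets. Taking these in turn, from B3LYP-D3(BJ)/def2-SVP to B3LYP-D3(BJ)/6-31G(d)//B3LYP-D3(BJ)/def2-SVP the barrier, counted from the separated molecules, moves by 0.4 kcal/mol: the two values count as about the same; both barriers are in electronic energy in the gas phase. Turning to the remaining single point, from B3LYP-D3(BJ)/def2-SVP to B3LYP-D3(BJ)/def2-TZVP//B3LYP-D3(BJ)/def2-SVP the barrier, counted from the separated molecules, rises by 4.3 kcal/mol; both barriers are in electronic energy in the gas phase.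

The barriers themselves come in the same order. The calculation starts from a barrier of 5.8 kcal/mol above the separated molecules, in electronic energy at B3LYP-D3(BJ)/def2-SVP in the gas phase. Beside it stands a barrier of 5.4 kcal/mol above the separated molecules, in electronic energy at B3LYP-D3(BJ)/6-31G(d)//B3LYP-D3(BJ)/def2-SVP in the gas phase. The remaining single point yields a barrier of 10.1 kcal/mol above the separated molecules, in electronic energy at B3LYP-D3(BJ)/def2-TZVP//B3LYP-D3(BJ)/def2-SVP in the gas phase.

Now the reaction energies, which compare the two reactants with the bridged product. For this step the optimisation level has a -29.5 kcal/mol reaction energy between the separate, relaxed molecules of the two sides, in electronic energy at B3LYP-D3(BJ)/def2-SVP in the gas phase. The first single point gives a -29.6 kcal/mol reaction energy between the separate, relaxed molecules of the two sides, in electronic energy at B3LYP-D3(BJ)/6-31G(d)//B3LYP-D3(BJ)/def2-SVP in the gas phase. The second single point gives a -22.0 kcal/mol reaction energy between the separate, relaxed molecules of the two sides, in electronic energy at B3LYP-D3(BJ)/def2-TZVP//B3LYP-D3(BJ)/def2-SVP in the gas phase. Outside that comparison, ωB97M-V/def2-TZVP, which benchmarks usually find more accurate, gives this step a barrier of 11.3 kcal/mol and a reaction energy of -31.9 kcal/mol on the same geometries.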